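Bonds to make and break, on `Fc1cccc(C2([S@@H+:8][SiH2-:6])CC2)c1>>Fc1cccc(C2([S:8][SiH3:6])CC2)c1`: Si6-H8 has to form and S8-H8 has to break. As drawn, from left to right, this step is a shift of a hydrogen from sulfur to silicon in the Lewis adduct of a silylene with a single thiol molecule, the second half of the insertion into the S-H bond, computed in the gas phase.

Reactant first. S8 carries the formal positive charge and is bonded to H8, to Si6 and to a ring carbon. That carbon belongs to a three-membered carbocycle whose other two members are methylene groups, and it also bears a phenyl ring with a fluorine meta to the point of attachment. Si6 carries the formal negative charge and bears two hydrogens of its own besides S8. The two charges stand on neighbouring atoms, and the molecule is neutral overall. In the product, `Fc1cccc(C2([S:8][SiH3:6])CC2)c1`, the new bond is Si6-H8: Si6 bears three hydrogens, the former H8 among them, and no formal charge. S8 is uncharged and is bonded to Si6 and to the ring carbon.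

Gas phase, electronic energies, barriers from the reactant at its lowest located minimum; the geometries come from B3LYP-D3(BJ)/def2-SVP. Between B3LYP-D3(BJ)/def2-SVP and ωB97M-V/def2-TZVP this step's barrier moves by +4.4 kcal/mol: from 15.2 kcal/mol to 19.6 kcal/mol. The class's own record, 141 steps computed alike: a median move of +3.7 kcal/mol, eight of ten from +2.9 kcal/mol to +4.8 kcal/mol: this step lies inside that span. Take the barrier at B3LYP-D3(BJ)/def2-SVP of a next step computed alike and add the median of its class; the barrier at ωB97M-V/def2-TZVP should lie within 1.1 kcal/mol of that: eight of ten or more of the counted steps lay inside. Before anything is added, this step's two barriers stand 4.4 kcal/mol apart; with the median added the sum reads 18.9 kcal/mol and misses by 0.7 kcal/mol: within the allowance. This step belongs to the 141 steps counted.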